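In `C#C[C:1](=[O:5])[NH:9][CH3:4]>>[H]/[N:9]=[C:1](\C#C)[O:5][CH3:4]`, C4-O5 has to be made and C4-N9 has to be broken. In this step, as in every member of its class, a carbon-oxygen bond forms, a carbon-nitrogen bond breaks, a carbon-nitrogen single bond becomes a double bond and a carbon-oxygen double bond becomes a single bond; the members are steps that start from one molecule, all from two public data sets and recomputed here. For the class it counts which bonds change and which of them share an atom, nothing else in the molecule; no member has more than 10 non-hydrogen atoms. The reactant `C#C[C:1](=[O:5])[NH:9][CH3:4]` is a secondary amide that carries a terminal alkyne on its carbonyl carbon. That carbon, C1, bears O5 through a double bond, N9 through a single bond, and the ethynyl group. N9 bears C1, the methyl carbon C4 and one hydrogen. O5 is bonded to C1 alone. As drawn, the reacting atoms form an open chain, O5, C1, N9, C4, and O5 and C4 are its two ends. C4-O5 joins those ends, and C4-N9 breaks in the same step. At the saddle point the reacting atoms form a ring of four atoms. N9-C1 rises to a double bond and C1-O5 drops to a single bond. The product `[H]/[N:9]=[C:1](\C#C)[O:5][CH3:4]` is a methyl imidate: O5 now bears C1 and the methyl carbon C4 through single bonds, and N9 bears C1 through its new double bond and one hydrogen. B3LYP-D3(BJ)/def2-SVP, gas phase, for energies, geometries and harmonic frequencies alike; in this class one molecule passes through the saddle point, and both barriers count from the minimum at the reactant end of the path. At absolute zero the vibrations still hold energy, the zero-point energy; its change up to the saddle point corrects the electronic barrier. This step's barrier goes from 75.0 kcal/mol in electronic energy to 72.6 kcal/mol with zero-point energy: by -2.4 kcal/mol. The class is counted over 111 steps: their median correction is -2.5 kcal/mol, and four in five of them fall between -2.8 kcal/mol and -1.6 kcal/mol; the step told here lies inside that range. A margin of 0.9 kcal/mol around the electronic barrier less 2.5 kcal/mol took in at least four in five of these steps: keep it for a further step. Here: 75.0 kcal/mol less 2.5 kcal/mol leaves 72.5 kcal/mol, against 72.6 kcal/mol computed: 0.1 kcal/mol apart, inside the margin.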